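`C[C@@:7]12[CH:11]=[CH:5][C@@H:1]([O:4][C:3]1=O)[CH:9]=[C:10]2C(F)(F)F>>C[c:7]1[cH:11][cH:5][cH:1][cH:9][c:10]1C(F)(F)F.O=[C:3]=[O:4]`

`C[C@:7]12[CH:11]=[CH:5][C@H:1]([O:4][C:3]1=O)[CH:9]=[C:10]2CO>>C[c:7]1[cH:11][cH:5][cH:1][cH:9][c:10]1CO.O=[C:3]=[O:4]`

Taken from left to right as drawn, the one reaction is a retro-Diels-Alder loss of carbon dioxide from the bicyclic adduct of a 2-pyrone and an alkyne and so is the other.

In the trifluoromethyl member and the hydroxymethyl member alike, the left-hand side is one molecule with two bridgehead carbons: C7, which carries a methyl group, and C1, which carries a hydrogen. Three bridges link them: C11-C5, drawn double; C10-C9, drawn double, with C10 attached to C7; and the lactone bridge O4-C3, with its carbonyl on C3. The right-hand side is two molecules: a benzene ring made of C7, C11, C5, C1, C9 and C10, and carbon dioxide, which holds C3 and O4.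

Two bonds are gone: C7-C3 and C1-O4. Nothing joins atoms on the right that were apart on the left. O4-C3 rises to a double bond. C7-C11, C7-C10, C5-C1 and C1-C9 gain double-bond character. C11-C5 and C10-C9, drawn double on the left, are ring bonds of the benzene on the right.

The one group that changes between the members is on C10: trifluoromethyl in one, hydroxymethyl in the other. C10 has neither broken bond. On the left, the group sits next to C7, an end of C7-C3, and C9 stands between C10 and C1. On the right, it is on the ring carbon next to the methyl-bearing C7.

The four reaction energies are electronic energies, computed at B3LYP-D3(BJ)/def2-SVP; which member has the lower, that is the more negative, reaction energy is said only for differences above 1.0 kcal/mol; structures are not part of the comparison: reactants and products are the gas-phase ones in both media; one definition serves both members: right-hand side less left-hand side, taken between the separate, relaxed molecules of the two sides.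

In the gas phase the trifluoromethyl member shows a reaction energy of -48.6 kcal/mol, the hydroxymethyl member one of -46.6 kcal/mol; the trifluoromethyl member's reaction energy is the lower of the two, by 2.0 kcal/mol.

The reaction energies in a conductor-like polarizable continuum model of acetonitrile are -45.5 kcal/mol (the trifluoromethyl member) and -43.3 kcal/mol (the hydroxymethyl member); the difference comes to 2.2 kcal/mol, and the lower value belongs to the trifluoromethyl member.

Run the hydroxymethyl member's reaction forwards and the trifluoromethyl member's backwards, on paper: the energy of that exchange is the hydroxymethyl member's reaction energy less the trifluoromethyl member's.

As the medium changes, the trifluoromethyl member's reaction energy shifts by +3.1 kcal/mol, the hydroxymethyl member's by +3.3 kcal/mol; the difference was +2.0 kcal/mol and becomes +2.2 kcal/mol: a change of 0.2 kcal/mol.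

For 326 pairs from 245 reactions of the class, 0.3 kcal/mol is the median size of a difference's change, 3.1 kcal/mol that of a reaction energy's shift; in eight pairs out of ten the change is 0.5 kcal/mol or less; a lower member is named in the gas phase in 247 pairs; in the conductor-like model of acetonitrile that member stays lower in 234, gives way in none, and the call is too close in 13; this pair is part of that count.

If a further pair from the class is to be judged, carry the difference in the gas phase over unchanged; eight times out of ten the difference in the conductor-like model of acetonitrile lies within 0.5 kcal/mol of that; in 234 of the 247 ranked pairs the lower member stays the same; the 0.3 kcal/mol of a difference compares with 3.1 kcal/mol for a reaction energy on its own: at least double; whether the continuum model is right in itself, these counts do not say.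

Held against that rule, this pair's difference changes by 0.2 kcal/mol, within the rule's 0.5 kcal/mol; in the gas phase as in the conductor-like model of acetonitrile, the lower reaction energy belongs to the trifluoromethyl member.

How often such an estimate holds was counted on some computed cases of the class; for further cases it may hold less often.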